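`CC(=O)/[CH:1]=[N+:5](/C)[O-:9].N#CC[CH:3]=[CH2:2]>>CC(=O)[C@@H:1]1[N:5](C)[O:9][C@@H:3](CC#N)[CH2:2]1`

`CC(=O)/[CH:1]=[N+:5](/C)[O-:9].C[Se][CH:3]=[CH2:2]>>C[Se][C@H:3]1[O:9][N:5](C)[C@H:1](C(C)=O)[CH2:2]1`

Read from left to right, both reactions drawn here are of one class: each is a 1,3-dipolar cycloaddition of a nitrone to an alkene.

The single change between the two structures is the group on C3: the cyanomethyl member carries a methylene that links C3 to a cyano group, and the methylseleno member carries a selenium atom bonded to C3 and to a methyl group. The nitrone is the same molecule in both members. Its C1 bears an acetyl group and is double-bonded to N5; N5 bears a methyl group and O9, with a formal positive charge on N5 and a formal negative charge on O9. The partner in each member is a monosubstituted alkene, with C2 as its unsubstituted methylene end and C3 as the carbon that holds the varied group. In both reactions two bonds form, C1-C2 and O9-C3. C1-N5 drops to a single bond, and C2-C3 drops to a single bond. The varied group sits directly on C3, an atom that gains a bond to O9. Each product is a neutral five-membered ring of C1, C2, C3, O9 and N5. In it N5 keeps its methyl group, C1 its acetyl group and C3 the varied group.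

At 1.0 kcal/mol or less a gap counts as too close to call; all barriers here are electronic energies in the gas phase; each structure is the one optimised at B3LYP-D3(BJ)/def2-SVP, whatever the level of its energy; the zero of both barriers is the separated molecules.

At M06-2X/def2-TZVP the barrier is 12.8 kcal/mol for the cyanomethyl member and 13.9 kcal/mol for the methylseleno member: the cyanomethyl member has the lower barrier, by 1.1 kcal/mol.

The barriers at ωB97M-V/def2-TZVP are 11.8 kcal/mol for the cyanomethyl member and 12.5 kcal/mol for the methylseleno member: the two lie 0.7 kcal/mol apart, too close to call.

The barriers move by -1.0 kcal/mol for the cyanomethyl member and by -1.4 kcal/mol for the methylseleno member between M06-2X/def2-TZVP and ωB97M-V/def2-TZVP; the gap between the two, counted as the methylseleno member's barrier less the cyanomethyl member's, changes from +1.1 kcal/mol to +0.7 kcal/mol, by 0.4 kcal/mol.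

Across 268 counted pairs of 330 reactions in this class, the median size of a barrier's move is 0.7 kcal/mol, that of a gap's move 0.2 kcal/mol; 0.5 kcal/mol or less is the move of eight gaps in ten; 170 of the pairs have a gap that is called at M06-2X/def2-TZVP: at ωB97M-V/def2-TZVP the order is kept in 159 of these, turned round in none and too close to call in 11; the count takes in this pair too.

With a further pair of the class in view, carry the gap over from M06-2X/def2-TZVP to ωB97M-V/def2-TZVP unchanged and allow 0.5 kcal/mol, which covers eight cases of ten; the barriers themselves move at least twice as far: 0.7 kcal/mol in the median against 0.2 kcal/mol; these numbers are on the change of level alone, not on how true either level is.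

Here the gap moves by 0.4 kcal/mol, which is within the allowance of 0.5 kcal/mol; the pair's order, called at M06-2X/def2-TZVP, comes too close to call at ωB97M-V/def2-TZVP.

How often such an estimate holds was counted on some computed cases of the class; for further cases it may hold less often.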